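Let us start at the reactant end, where you have two separate molecules and every bond is still as drawn. The first is `C[N-:7][N+:5]#[C:4]C(F)(F)F`. Read along its chain: a methyl group on N7, which carries the formal negative charge; then N5, which carries the formal positive charge; then C4, drawn with a triple bond to N5 and bearing the trifluoromethyl group. The second molecule is `CCO[C:3]#[CH:9]`, an alkyne in which C3 bears the ethoxy group and C9 bears only a hydrogen.

Now look at the product, `CCO[c:3]1[c:4](C(F)(F)F)[n:5][n:7](C)[cH:9]1`. What has happened? C4 is bonded to C3 and N7 is bonded to C9, so a ring of five atoms has closed. In the list of bonds, C4-C3 forms and N7-C9 forms. Which groups end up as neighbours? The trifluoromethyl group on C4 stands next to the ethoxy group on C3, and the methyl-bearing N7 stands next to the unsubstituted C9.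

That leaves you with the questions that the drawings cannot answer. Where on the path does the transition state lie? How high is it? How far has each of the two new bonds come at a given point of the path? And does the path hold any stop on the way?

Two conventions are needed for the walk. On the bonds: by bond order is meant the Wiberg bond order in the IAO basis, by charge the IAO charge. On the energies: energies are given in electronic energy at B3LYP-D3(BJ)/def2-SVP in the gas phase, unless something else is named, and a barrier is counted from the complex of the two partners.

Begin near the start of the stretch and look at the two gaps that have to close, the one between C4 and C3 and the one between N7 and C9. In the calculation, at 2% of the stretch of the path in which the bonds change the electronic energy at B3LYP-D3(BJ)/def2-SVP in the gas phase is 10.7 kcal/mol above the complex of the two partners, with C4-C3 at 2.49 Å (bond order 0.08), N7-C9 at 2.74 Å (0.06).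

Where is the top? The computed path has its answer: the transition state lies at 18% of the stretch of the path in which the bonds change. Judged by how far the bond changes have come, the transition state is early. And its height? The saddle point stands as a 12.9 kcal/mol barrier in electronic energy above the complex of the two partners at B3LYP-D3(BJ)/def2-SVP in the gas phase. On the same geometry, the second method gives a 14.0 kcal/mol barrier in electronic energy above the complex of the two partners at ωB97M-V/def2-TZVP//B3LYP-D3(BJ)/def2-SVP in the gas phase.

Now cross the top and keep your eye on the same two gaps. What you want to read next is the energy relative to the complex, and beside it the two lengths with their bond orders. At 49% of the stretch of the path in which the bonds change the electronic energy at B3LYP-D3(BJ)/def2-SVP in the gas phase is 10.6 kcal/mol below the complex of the two partners, with C4-C3 at 1.72 Å (bond order 0.84), N7-C9 at 2.27 Å (0.60).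

How do you mark the progress of each new bond by itself? Take the point at which each has made the midpoint of its change. For the carbon-carbon bond, C4-C3 is half changed at 38% of the stretch of the path in which the bonds change. For the nitrogen-carbon bond, N7-C9 is half changed at 51% of that stretch.

One question is left, the one about a stop on the way between the complex and the ring. As for the form of the whole profile, the path runs in one stage.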